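The bonds to be made and broken are named by the atom labels of the reaction as drawn, `C[S@@:7](=[O:9])[C@@:3](C)(CCc1ccco1)[CH3:8]>>C[S:7][OH:9].C[C:3](CCc1ccco1)=[CH2:8]`. The step drawn here, read from left to right, is a sulfoxide syn elimination. One new bond, H8-O9, forms, and two bonds, H8-C8 and C3-S7, break. In the reactant, S7 carries a methyl group, a drawn double bond to O9, and C3. C3 is bonded to S7, to C8, to a methyl group and to a two-carbon chain that ends on a furan ring, at the ring carbon next to the ring oxygen. C8 is a methyl carbon, and H8 is one of its three hydrogens. H8 passes from C8 to O9, and S7 leaves C3 with O9 attached. The products are a sulfenic acid, in which S7 bears a methyl group and O9 bears the former H8, and an alkene. In the alkene, C8-C3 rises to a double bond, with C8 as a methylene end and C3 bearing the methyl group and the chain; in the sulfenic acid, S7-O9 drops to a single bond. S7 is drawn with a defined configuration in the reactant, and the products are drawn with no stereocentre. The level is B3LYP-D3(BJ)/def2-SVP throughout, and the kind of energy is electronic; the structures are the gas-phase ones throughout, and a solvent model is laid on them in single-point calculations; the zero of every barrier is the reactant at its lowest located minimum. In a conductor-like polarizable continuum model of acetonitrile this step's barrier is 25.2 kcal/mol; in the SMD (solvation model based on density) continuum model of acetonitrile it is 23.9 kcal/mol; the shift with the change of model is -1.3 kcal/mol. Taking the 96 counted steps of the class together, the barrier shifts by a median of -0.8 kcal/mol, in eight of ten steps by -1.0 kcal/mol to -0.4 kcal/mol; this step is one of the counted; it lies below that span. As for a further step of this class, the estimate of the barrier in the SMD model of acetonitrile is the value in the conductor-like model of acetonitrile less 0.8 kcal/mol; that estimate has a margin of 0.4 kcal/mol, the farthest that the span runs from its median; the margin tells how well the one model's barrier can stand in for the other's, nothing on either model's accuracy. This step's barrier by the rule is 25.2 kcal/mol less 0.8 kcal/mol, which is 24.4 kcal/mol; computed in the SMD model of acetonitrile, the barrier is 23.9 kcal/mol; the gap, 0.5 kcal/mol, lies outside the margin; had nothing been taken off, 1.3 kcal/mol would lie between the two. On the same geometries the more reliable ωB97M-V/def2-TZVP puts this step's gas-phase barrier 11.1 kcal/mol higher than B3LYP-D3(BJ)/def2-SVP does.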